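`[BH3-:3][NH3+:5].C[C:8](C)=[N:2]c1c(F)c(F)c(F)c(F)c1F>>[BH2:3][NH2:5].C[CH:8](C)[NH:2]c1c(F)c(F)c(F)c(F)c1F`

`[BH3-:3][NH3+:5].C[C:8](C)=[N:2]c1cc(F)cc(F)c1>>[BH2:3][NH2:5].C[CH:8](C)[NH:2]c1cc(F)cc(F)c1`

Read from left to right, both reactions drawn here are of one class: each is a transfer of two hydrogens from an amine borane to an imine.

The single change between the two structures: the aryl ring on N2 of the imine. In the pentafluorophenyl member, all five ring carbons other than the one bonded to N2 carry fluorine. In the 3,5-difluorophenyl member, two of those five carry fluorine and the other three carry hydrogen. Everything else in the drawings is common to both.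

Partner one is ammonia borane: B3 bonded to N5, three hydrogens on each, formal negative charge on B3, formal positive charge on N5. Note that H3 is one of the hydrogens on B3 and H5 one of those on N5. Partner two is the imine: C8 double-bonded to N2, two methyl groups on C8, the aryl ring on N2.

Bond changes, same for both members: H5-N2 and H3-C8 form, H5-N5 and B3-H3 break, and C8-N2 drops to a single bond.

Where the varied group sits: the ring is bonded directly to N2, an atom that gains a bond. The fluorine atoms stand on ring carbons, none of which is a reacting atom.

Products: both members give aminoborane, with two hydrogens left on B3 and two on N5, plus a secondary amine. In that amine N2 bears the former H5, C8 and the aryl ring, and C8 bears the former H3 and the two methyl groups.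

A gap is called only where it is larger than 1.0 kcal/mol; a barrier means, for both members, the height above the separated molecules; one set of geometries, from B3LYP-D3(BJ)/def2-SVP, serves both levels; every barrier below is an electronic energy in the gas phase.

For the pentafluorophenyl member the barrier at B3LYP-D3(BJ)/def2-SVP is 2.4 kcal/mol, for the 3,5-difluorophenyl member it is 5.4 kcal/mol, a gap of 3.0 kcal/mol with the pentafluorophenyl member as the lower.

The barriers at ωB97M-V/def2-TZVP are 11.2 kcal/mol for the pentafluorophenyl member and 12.7 kcal/mol for the 3,5-difluorophenyl member; the pentafluorophenyl member's is the lower by 1.5 kcal/mol.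

The barriers move by +8.8 kcal/mol for the pentafluorophenyl member and by +7.3 kcal/mol for the 3,5-difluorophenyl member between B3LYP-D3(BJ)/def2-SVP and ωB97M-V/def2-TZVP; taken as the 3,5-difluorophenyl member's barrier less the pentafluorophenyl member's, the gap is +3.0 kcal/mol at B3LYP-D3(BJ)/def2-SVP and +1.5 kcal/mol at ωB97M-V/def2-TZVP, a move of 1.5 kcal/mol.

For the 77 pairs counted in this class, which 79 reactions make up, a gap moves by 0.5 kcal/mol in the median where a barrier moves by 7.5 kcal/mol (sizes alone), and by 1.2 kcal/mol or less in eight pairs of ten; 45 of the pairs have a gap that is called at B3LYP-D3(BJ)/def2-SVP: at ωB97M-V/def2-TZVP the order is kept in 35 of these, turned round in none and too close to call in 10; the count holds this pair too.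

Turning to a further pair of the class, carry the gap over from B3LYP-D3(BJ)/def2-SVP to ωB97M-V/def2-TZVP unchanged and allow 1.2 kcal/mol, which covers eight cases of ten; the barriers themselves move at least twice as far: 7.5 kcal/mol in the median against 0.5 kcal/mol; none of these numbers says how accurate either level is.

With 1.5 kcal/mol, the move of this pair's gap lies beyond the 1.2 kcal/mol that eight of ten keep; and the order stands: the lower barrier is the pentafluorophenyl member's at B3LYP-D3(BJ)/def2-SVP and at ωB97M-V/def2-TZVP.

How often such an estimate holds was counted on some computed cases of the class; for further cases it may hold less often.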